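On seeing `CCO[C@@H:8]([O:4][CH:7]=[CH2:9])[CH:3]=[CH2:6]` and `CCO/[CH:8]=[CH:3]\[CH2:6][CH2:9][CH:7]=[O:4]`, the forecaster thought of a shift in which six atoms reorganise in one cyclic motion. What can be read off the drawing? O4 joins a vinyl fragment, C7 and C9, to an allylic fragment made of C8, C3 and C6. O4-C8 breaks. C9-C6 forms. O4 ends as the oxygen of an aldehyde on C7, C8 ends as an alkene carbon that keeps its ethoxy group, and C7-C9 and C3-C6 drop from double to single bonds. The reacting atoms form a ring of six atoms at the transition state, in the boat shape.

The forecaster reasoned that the ethoxy group on C8 would support positive charge developing on that carbon as its bond to O4 gives way. It expected the breaking bond to be stretched while the forming bond would still be long. The forecaster judged that breaking would run ahead of making with neither complete, so the transition state should sit midway in overall progress. For the barrier, the forecaster argued that the ethoxy group should take something off the value of an unsubstituted boat rearrangement, and that the boat shape should add something back.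

What has to be known first is the geometry at the saddle point. How long is the forming bond there? The optimised structure has a C9-C6 distance of 2.53 Å at the transition state, against a C9-C6 distance of 1.54 Å at the product end of the path. On this length, the blind forecast of 2.30 Å for C9-C6 at the transition state came out 0.23 Å too short. And the breaking bond? It starts from an O4-C8 distance of 1.43 Å at the reactant end of the path and reaches an O4-C8 distance of 2.08 Å at the transition state. The forecast of 2.05 Å for O4-C8 came out 0.03 Å too short, which counts as a hit. Is this a true saddle point for the exchange of these two bonds? The structure carries a single imaginary frequency of 322i cm-1, and of the stretching of the two forming and breaking bonds in the imaginary mode, C9-C6 makes up 51%.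

Distances alone do not tell how far each bond has come, and a measure has to be fixed before asking: charges are IAO charges and bond orders are Wiberg bond orders in the IAO basis, at B3LYP-D3(BJ)/def2-SVP. By that measure the calculation finds a bond order of 0.25 for C9-C6 at the transition state and a bond order of 0.28 for O4-C8. Turned into progress, C9-C6 stands at 25% of its change in bond order, and O4-C8 stands at 69% of its change in bond order. For the pair as a whole, the two forming and breaking bonds have made 47% of their change in bond order on average. As to where the saddle point lies between the two ends: the blind forecast that the transition state would be central holds: the transition state is central.

Where does the charge go meanwhile? On the oxygen, the analysis shows O4 with a charge of -0.36 e at the reactant end of the path and O4 with a charge of -0.49 e at the transition state. On the carbon it leaves, there is C8 with a charge of 0.27 e at the reactant end of the path and C8 with a charge of 0.21 e at the transition state. By this measure, the forecaster's guess that positive charge would build up on C8 did not hold.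

The remaining questions are about energy, and they need a convention: what follows is electronic energy at PBE0-D3(BJ)/def2-TZVP on geometries from B3LYP-D3(BJ)/def2-SVP in the gas phase wherever nothing else is named, with each barrier counted from the minimum at the reactant end of the path. How do the two ends compare? The computed path has a reaction energy in electronic energy between the minima at the two ends of the path at PBE0-D3(BJ)/def2-TZVP//B3LYP-D3(BJ)/def2-SVP in the gas phase that comes to -17.9 kcal/mol. How high is the climb? It comes out as a barrier of 26.2 kcal/mol in electronic energy above the minimum at the reactant end of the path at PBE0-D3(BJ)/def2-TZVP//B3LYP-D3(BJ)/def2-SVP in the gas phase. Against that figure, the blind forecast of 29.0 kcal/mol for the barrier in electronic energy above the minimum at the reactant end of the path at PBE0-D3(BJ)/def2-TZVP//B3LYP-D3(BJ)/def2-SVP in the gas phase came out 2.8 kcal/mol too high.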